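The reactant side is an open chain: a carbon-carbon double bond that carries a methyl and an amino group at one end and a hydroxyl group at the other, followed by a methylene group and an aldehyde. The labelled reaction is `C/[C:5](N)=[C:2](/O)[CH2:1][CH:9]=O>>C[C:5](N)([CH:9]=O)[C:2](O)=[CH2:1]`. The formyl group changes its place on the chain: C1-C9 breaks and C5-C9 forms, and the reacting atoms make a ring of four atoms at the transition state.

Atom by atom, the IAO charge, at B3LYP-D3(BJ)/def2-SVP, in e at the reactant end of the path, then at the transition state, then at the product end: C9 0.26, 0.23, 0.28; C1 -0.31, -0.43, -0.40; C2 0.09, 0.25, 0.20; C5 0.09, 0.06, 0.09. C1 is the methylene carbon that holds the formyl group in the reactant and stands as a terminal alkene carbon in the product; the largest shift toward negative charge among the labelled atoms on the way to the transition state is C1's: 0.12 e. C2 is its neighbour, the carbon with the hydroxyl group, placed between C1 and the amino-bearing C5; on the way to the transition state C2 has become more positive by 0.16 e: the largest such shift among the labelled atoms.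

Bond by bond, the Wiberg order (IAO basis, at B3LYP-D3(BJ)/def2-SVP) at the reactant end of the path, the transition state, the product end: C5-C9 0.02, 0.44, 0.91; C1-C9 0.98, 0.47, 0.02; C1-C2 0.99, 1.23, 1.83; C2-C5 1.65, 1.16, 0.95. The formyl carbon C9 is the atom common to C1-C9 and C5-C9, and at the transition state the bonds that form or break have gone through about the same share of their change in bond order: 47% to 53%. A synchronicity of 1 would mean that the bonds that form or break (C5-C9 and C1-C9) have all gone through the same share of their change in bond order at the transition state; it is 0.94, and the bonds that only change their order are not counted in it. The Wiberg orders of an atom's own changing bonds, summed at the reactant end of the path, then at the transition state, then at the product end: C1 (C1-C9 and C1-C2): 1.97, 1.70, 1.85, with its lowest value at the transition state; C2 (C1-C2 and C2-C5): 2.64, 2.39, 2.78, with its lowest value at the transition state. For the passage of the formyl group from the methylene carbon to the amino-bearing carbon, the calculation finds a 55.5 kcal/mol barrier in electronic energy above the minimum at the reactant end of the path at ωB97M-V/def2-TZVP//B3LYP-D3(BJ)/def2-SVP in the gas phase.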